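The ring in which the bonds change holds six atoms at the saddle point of the step `CC(=O)OC[C:5](=[CH2:7])[CH2:3][S:6][C:4]#[N:2]>>CC(=O)OC[C:5]([CH2:7][N:2]=[C:4]=[S:6])=[CH2:3]`, and they run N2, C4, S6, C3, C5, C7.

What can be read from the two sides alone? On the left, S6 is bonded to C3 and to C4, C4 carries N2 by a triple bond, and C5 carries C7 by a double bond. On the right, N2 is bonded to C7, and C3 is doubly bonded to C5. So N2-C7 forms and S6-C3 breaks. C5-C7 drops to a single bond, N2-C4 drops to a double bond, C3-C5 rises to a double bond, and C4-S6 rises to a double bond. The ester group hangs on C5 through a methylene group and stays as drawn.

As drawn, from left to right, this step is a [3,3]-sigmatropic rearrangement of an allylic cyanate or thiocyanate to an isocyanate or isothiocyanate.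

What has to be known next is where the structures come from: the saddle point and the minima on both sides were optimised at B3LYP-D3(BJ)/def2-SVP, in gas phase. Every other level here is a single point on those geometries. How high is the barrier at the level of the geometries? What does B3LYP-D3(BJ)/def2-TZVP give on those structures, and what does M06-2X/6-311+G(d,p) give?

Here the level is B3LYP-D3(BJ)/def2-SVP in the gas phase, energies are told in electronic energy and a barrier is measured from the reactant at its lowest located minimum, save where something else is named. For the saddle point of this ring, the calculation finds a barrier of 18.4 kcal/mol at B3LYP-D3(BJ)/def2-SVP in the gas phase, in electronic energy, above the reactant at its lowest located minimum. The first single point yields a barrier of 19.4 kcal/mol at B3LYP-D3(BJ)/def2-TZVP//B3LYP-D3(BJ)/def2-SVP in the gas phase, in electronic energy, above the reactant at its lowest located minimum. The second single point yields a barrier of 25.3 kcal/mol at M06-2X/6-311+G(d,p)//B3LYP-D3(BJ)/def2-SVP in the gas phase, in electronic energy, above the reactant at its lowest located minimum.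

A barrier alone leaves the product side open, so what of the two ends of the step? The optimised minima have a reaction energy of -12.0 kcal/mol at B3LYP-D3(BJ)/def2-SVP in the gas phase, in electronic energy, between the reactant and the product, each at its lowest located minimum. The first single point brings a reaction energy of -7.1 kcal/mol at B3LYP-D3(BJ)/def2-TZVP//B3LYP-D3(BJ)/def2-SVP in the gas phase, in electronic energy, between the reactant and the product, each at its lowest located minimum. The second brings a reaction energy of -5.6 kcal/mol at M06-2X/6-311+G(d,p)//B3LYP-D3(BJ)/def2-SVP in the gas phase, in electronic energy, between the reactant and the product, each at its lowest located minimum.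

One question is left for the barrier: what separates the level of the geometries from the second single point? Going from B3LYP-D3(BJ)/def2-SVP to M06-2X/6-311+G(d,p)//B3LYP-D3(BJ)/def2-SVP, in electronic energy in the gas phase, raises the barrier, counted from the reactant at its lowest located minimum, by 6.9 kcal/mol.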